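What happens to the bonds in this step, what is its barrier, and what should I allow for on a next step of the same class?

Start with the drawing, `C[C:2](=[O:8])[C:1](C(F)(F)F)=[C:9]=[O:6].C[C:3]#[CH:7]>>C[c:2]1[o:8][cH:7][c:3](C)[c:9](=[O:6])[c:1]1C(F)(F)F`, and read what sits at each reacting atom. C1 bears the trifluoromethyl group and is bonded to two further reacting carbons: C2, the carbonyl carbon of the acetyl group, which bears a methyl group and O8, and C9, the ketene carbon, which bears O6. In the second molecule, propyne `[CH:7]#[C:3]C`, C3 bears a methyl group and C7 bears a hydrogen, and the two are joined by a triple bond.

As drawn, from left to right, this step is a [4+2] cycloaddition of an alpha-oxoketene with an alkyne to a 4H-pyran-4-one.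

Two bonds form, and each joins one molecule to the other. The acetyl oxygen O8 bonds to the hydrogen-bearing alkyne carbon C7, giving O8-C7. The ketene carbon C9 bonds to the methyl-bearing alkyne carbon C3, giving C9-C3. No bond breaks outright, and every atom of both molecules ends up in the product; the other changes are changes of order. O8-C2 drops to a single bond, C1-C9 drops to a single bond, and C2-C1 rises to a double bond. C7-C3, a triple bond on the left, is a double bond on the right. The product `C[c:2]1[o:8][cH:7][c:3](C)[c:9](=[O:6])[c:1]1C(F)(F)F` has a new six-membered ring with O8 as its ring oxygen, and C9 bears O6 as the ring carbonyl.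

Barriers from the separated molecules, in electronic energy, in the gas phase, on geometries optimised at B3LYP-D3(BJ)/def2-SVP. The barrier of this step: 24.8 kcal/mol at M06-2X/def2-TZVP; 23.8 kcal/mol at ωB97M-V/def2-TZVP; the move, -1.0 kcal/mol. For that change the class's median is -1.0 kcal/mol over 127 steps computed alike; eight of ten lie between -1.6 kcal/mol and -0.3 kcal/mol; this step lies inside that span. For a next step of this class computed alike: add the class's median to the barrier at M06-2X/def2-TZVP and allow for 0.7 kcal/mol: in eight of ten or more of these steps the sum lay that near the barrier at ωB97M-V/def2-TZVP. For this step too the sum came within the allowance: 23.8 kcal/mol, 0.0 kcal/mol from its barrier at ωB97M-V/def2-TZVP; with nothing added the two barriers lie 1.0 kcal/mol apart; this step is itself among the 127 steps counted.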